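On the board we have `N#CC[N:4]=[N+:8]=[N-:6].Fc1ccccc1C[C:9]#[CH:2]>>N#CC[n:4]1[n:8][n:6][cH:2][c:9]1Cc1ccccc1F`, and the bonds to make are N4-C9 and N6-C2. N4 is the azide nitrogen that carries the cyanomethyl group, N6 is the terminal nitrogen, and N8 stands between them. C9 is the inner alkyne carbon, the one bearing the methylene group with the fluorophenyl ring, and C2 is the terminal carbon with its hydrogen. Nothing is drawn as broken: C9-C2, drawn triple, and N8-N6, drawn double, stay in place as bonds of the new ring. The product carries a five-membered ring with three nitrogens in a row.

As drawn, from left to right, this step is a 1,3-dipolar cycloaddition of an azide to an alkyne.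

Our questions are plain. How high is the barrier at this one saddle point? And when we say "the barrier", which number do we mean, and how far apart do the candidates stand?

We fix the setting, unless another is named: electronic energy, ωB97M-V/def2-TZVP//B3LYP-D3(BJ)/def2-SVP, the gas phase, with a barrier measured from the complex of the two partners. For this step the calculation finds a barrier of 22.5 kcal/mol above the complex of the two partners, in electronic energy at ωB97M-V/def2-TZVP//B3LYP-D3(BJ)/def2-SVP in the gas phase.

Now we walk through the kinds of energy, starting from that bare electronic value. Zero-point energy comes on the board next, and with it we write a barrier of 22.8 kcal/mol above the complex of the two partners, in electronic energy with zero-point energy at ωB97M-V/def2-TZVP//B3LYP-D3(BJ)/def2-SVP in the gas phase. Enthalpy is the next entry, with a barrier of 21.7 kcal/mol above the complex of the two partners, in enthalpy at ωB97M-V/def2-TZVP//B3LYP-D3(BJ)/def2-SVP in the gas phase.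

The next quantity of activation is the difference between the saddle point and the minimum it is counted from once thermal and entropy terms are included, at a stated temperature and standard state. The harmonic treatment gives a barrier of 25.2 kcal/mol above the complex of the two partners, in free energy (harmonic, 1 atm) at ωB97M-V/def2-TZVP//B3LYP-D3(BJ)/def2-SVP in the gas phase. Switching the standard state, we write a barrier of 25.2 kcal/mol above the complex of the two partners, in free energy (harmonic, 1 M) at ωB97M-V/def2-TZVP//B3LYP-D3(BJ)/def2-SVP in the gas phase. Then the low modes get their own treatment, and we have a barrier of 24.3 kcal/mol above the complex of the two partners, in free energy (low modes after Grimme, 1 atm) at ωB97M-V/def2-TZVP//B3LYP-D3(BJ)/def2-SVP in the gas phase. At the other standard state that entry is a barrier of 24.3 kcal/mol above the complex of the two partners, in free energy (low modes after Grimme, 1 M) at ωB97M-V/def2-TZVP//B3LYP-D3(BJ)/def2-SVP in the gas phase.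

What does the same walk give on the geometry's own level? At B3LYP-D3(BJ)/def2-SVP in the gas phase, electronic energy with zero-point energy in place of electronic energy moves the barrier, counted from the complex of the two partners, by 0.3 kcal/mol: the two values count as about the same, and at B3LYP-D3(BJ)/def2-SVP in the gas phase, enthalpy in place of electronic energy moves the barrier, counted from the complex of the two partners, by 0.8 kcal/mol: the two values count as about the same. Next on that line, at B3LYP-D3(BJ)/def2-SVP in the gas phase, free energy (harmonic, 1 M) in place of electronic energy raises the barrier, counted from the complex of the two partners, by 2.7 kcal/mol. With the treatment of low modes, at B3LYP-D3(BJ)/def2-SVP in the gas phase, free energy (low modes after Grimme, 1 M) in place of electronic energy raises the barrier, counted from the complex of the two partners, by 1.8 kcal/mol.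

Now we hold the geometries fixed and swap the level. On the geometries optimised at B3LYP-D3(BJ)/def2-SVP, the saddle point's and those of the minima on both sides, the barrier in electronic energy above the complex of the two partners in the gas phase comes to 17.4 kcal/mol at B3LYP-D3(BJ)/def2-SVP, 20.0 kcal/mol at B3LYP-D3(BJ)/def2-TZVP, 25.1 kcal/mol at M06-2X/def2-TZVP, 17.1 kcal/mol at PBE0-D3(BJ)/def2-SVP and 22.5 kcal/mol at ωB97M-V/def2-TZVP. We can set each entry against the geometry's own level. Staying with the same functional, going from B3LYP-D3(BJ)/def2-SVP to B3LYP-D3(BJ)/def2-TZVP//B3LYP-D3(BJ)/def2-SVP, in electronic energy in the gas phase, raises the barrier, counted from the complex of the two partners, by 2.6 kcal/mol. Changing functional and basis, going from B3LYP-D3(BJ)/def2-SVP to M06-2X/def2-TZVP//B3LYP-D3(BJ)/def2-SVP, in electronic energy in the gas phase, raises the barrier, counted from the complex of the two partners, by 7.7 kcal/mol. Changing the functional alone, going from B3LYP-D3(BJ)/def2-SVP to PBE0-D3(BJ)/def2-SVP//B3LYP-D3(BJ)/def2-SVP, in electronic energy in the gas phase, moves the barrier, counted from the complex of the two partners, by 0.3 kcal/mol: the two values count as about the same.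

That leaves where the step leads. The step has a reaction energy of -69.0 kcal/mol between the minima at the two ends of the path, in electronic energy at B3LYP-D3(BJ)/def2-SVP in the gas phase. It ends with a reaction energy of -69.4 kcal/mol between the minima at the two ends of the path, in electronic energy at ωB97M-V/def2-TZVP//B3LYP-D3(BJ)/def2-SVP in the gas phase.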